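`COC[C:5]#[N+:3][N-:6]/[C:2](C)=[N:7]/C(C)C`

Start with what you can read off the drawing. C5 carries a methoxymethyl group and stands in a triple bond to N3, which bears the formal positive charge. N6, with the formal negative charge, links N3 to C2. C2 carries a methyl group and stands in a double bond to N7, and N7 carries an isopropyl group. Here is the step: `COC[C:5]#[N+:3][N-:6]/[C:2](C)=[N:7]/C(C)C>>COC[c:5]1[n:3][n:6][c:2](C)[n:7]1C(C)C`. As drawn, from left to right, this step is a ring closure of an N-imidoyl nitrile imine to a 4H-1,2,4-triazole.

Which bond is new? C5-N7 forms, and N6-C2 gains double-bond character, while the C5-N3 triple bond and the C2-N7 double bond both drop in order. The product has a five-membered ring holding three nitrogens and two carbons.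

Now you face the questions for today. How high is the barrier to this closure? And when you quote that barrier, what exactly are you quoting: counted from where, and at which level?

Fix the terms first: unless something else is named, an energy here is an electronic energy at ωB97M-V/def2-TZVP on geometries from B3LYP-D3(BJ)/def2-SVP in the gas phase and a barrier is counted from the reactant at its lowest located minimum. The closure faces a barrier of 3.1 kcal/mol at ωB97M-V/def2-TZVP//B3LYP-D3(BJ)/def2-SVP in the gas phase, in electronic energy, above the reactant at its lowest located minimum.

Where does the count begin? The path itself starts in a minimum at its reactant end, and you may take that minimum as a starting point of its own. From that minimum, the calculation finds a barrier of 3.1 kcal/mol at ωB97M-V/def2-TZVP//B3LYP-D3(BJ)/def2-SVP in the gas phase, in electronic energy, above the minimum at the reactant end of the path.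

Now hold the geometries still and change only the level at which the energies are taken. What does each level give? The barrier in electronic energy above the reactant at its lowest located minimum in the gas phase, always with the saddle point and the minima on both sides as optimised at B3LYP-D3(BJ)/def2-SVP, comes to 5.0 kcal/mol at B3LYP-D3(BJ)/def2-SVP, 5.0 kcal/mol at M06-2X/6-31G(d), 5.3 kcal/mol at M06-2X/def2-TZVP, 4.2 kcal/mol at ωB97X-D/def2-TZVP and 3.1 kcal/mol at ωB97M-V/def2-TZVP.

How does each one stand against the level of the geometries themselves? From B3LYP-D3(BJ)/def2-SVP to M06-2X/6-31G(d)//B3LYP-D3(BJ)/def2-SVP the barrier, counted from the reactant at its lowest located minimum, moves by 0.0 kcal/mol: the two values count as about the same; both barriers are in electronic energy in the gas phase. Next, with B3LYP-D3(BJ)/def2-SVP as the reference, M06-2X/def2-TZVP//B3LYP-D3(BJ)/def2-SVP moves the barrier, counted from the reactant at its lowest located minimum, by no more than 0.3 kcal/mol, in electronic energy in the gas phase: the two values count as about the same. And for the third comparison, with B3LYP-D3(BJ)/def2-SVP as the reference, ωB97X-D/def2-TZVP//B3LYP-D3(BJ)/def2-SVP moves the barrier, counted from the reactant at its lowest located minimum, by no more than 0.8 kcal/mol, in electronic energy in the gas phase: the two values count as about the same.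

Where does the step lead? The closure has a -51.9 kcal/mol reaction energy at B3LYP-D3(BJ)/def2-SVP in the gas phase, in electronic energy, between the minima at the two ends of the path. The step also has a -59.9 kcal/mol reaction energy at ωB97M-V/def2-TZVP//B3LYP-D3(BJ)/def2-SVP in the gas phase, in electronic energy, between the minima at the two ends of the path.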